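Bonds to make and break in `Fc1cccc([N:9]=[N+:8]=[N-:6])c1.N#C[C:3](C#N)=[CH2:4]>>N#C[C:3]1(C#N)[N:9](c2cccc(F)c2)[N:8]=[N:6][CH2:4]1`: N9-C3 and N6-C4 form, and no bond breaks outright. As drawn, from left to right, this step is a 1,3-dipolar cycloaddition of an azide to an alkene. Left side, the azide `[N-:6]=[N+:8]=[N:9]c1cccc(F)c1`: a benzene ring with a fluorine on one carbon and a chain of three nitrogens on the carbon meta to it. N9 is the nitrogen joined to the benzene ring, N8 is the middle one with the formal plus charge, and N6 is the terminal one with the formal minus charge. The other reactant is the alkene `[CH2:4]=[C:3](C#N)C#N`, with a carbon-carbon double bond between C3 and C4. C3 carries two cyano groups and no hydrogen; C4 is a methylene end with two hydrogens. Right side, one molecule, `N#C[C:3]1(C#N)[CH2:4][N:6]=[N:8][N:9]1c1cccc(F)c1`: the two reactants are joined in a five-membered ring that runs N9, N8, N6, C4, C3 and back to N9. N9-N8 drops to a single bond, and C3-C4 drops to a single bond. N9 ends up with three neighbours: its benzene ring carbon, N8 and C3. C3 ends up with four neighbours, none of them hydrogen: N9, C4 and the two cyano carbons. C4 has N6, C3 and its two hydrogens. The product is drawn with no formal charges at all. Electronic energies in the gas phase are used throughout; only the level of the energy changes: the geometries are those of B3LYP-D3(BJ)/def2-SVP; by reaction energy is meant the difference between the separate, relaxed molecules of the two sides. For this step the calculation gives a reaction energy of -8.0 kcal/mol at B3LYP/def2-SVP and of -16.3 kcal/mol at B3LYP-D3(BJ)/def2-SVP: the reaction energy shifts by -8.3 kcal/mol. Within the class, over 636 counted steps, the median shift is -7.5 kcal/mol and eight of ten fall between -9.2 kcal/mol and -6.0 kcal/mol; among those counted, this step lies inside that span. On a further step of the class, the class's rule gives its reaction energy at B3LYP-D3(BJ)/def2-SVP as the one at B3LYP/def2-SVP less 7.5 kcal/mol, allowing 1.7 kcal/mol, that span's farthest reach from its median; the margin tells how well the one level can stand in for the other in this class, not how accurate either is. Applied to this step, the rule turns -8.0 kcal/mol into -15.5 kcal/mol (less 7.5 kcal/mol); the value computed at B3LYP-D3(BJ)/def2-SVP is -16.3 kcal/mol; 0.8 kcal/mol apart, inside the margin.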